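Notes to self on the hydrogen shift in `C=C(O)/[C:2](O)=[CH:7]\[NH2:8]`.

The atoms that matter make a ring of three at the transition state: C2, C7 and H7. In the reactant H7 is bonded to C7, and C7 carries the amino nitrogen N8 and is drawn with a double bond to C2. C2 bears a hydroxyl group and is joined to the other alkene carbon, which has a hydroxyl group of its own and a terminal methylene end. The product is `C=C(O)[CH:2](O)[C-:7]=[NH2+:8]`. Reading the two drawings side by side: C2-H7 forms, C7-H7 breaks. C2-C7 drops to a single bond. N8-C7 rises to a double bond, which leaves C7 with a formal negative charge and N8 with a formal positive one. The hydrogen moves from one carbon to its direct neighbour, and nothing else in the skeleton is redrawn.

Questions I want answered as I walk along the path. Where do the hydrogen and its two carbons stand near the start of the stretch in which the bonds change, and what does that point cost? Where in that stretch does the transition state lie? How high is the top? At what point is each of the two bonds to H7 half changed? And what does the molecule look like near the product end?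

Conventions, said once so I do not have to look them up again: the bond orders are of Wiberg's kind, in the IAO basis and the charges are IAO charges. For the energies, what follows is electronic energy at B3LYP-D3(BJ)/def2-SVP in the gas phase wherever nothing else is named, with each barrier counted from the minimum at the reactant end of the path.

Starting at the reactant end, the thing to look at is H7 and its distance to each carbon. 7% into the stretch of the path in which the bonds change, the electronic energy at B3LYP-D3(BJ)/def2-SVP in the gas phase stands at 38.8 kcal/mol above the minimum at the reactant end of the path; C2-H7 is 1.74 Å long (bond order 0.06), C7-H7 is 1.14 Å long (0.86).

Next, the location of the top. The transition state lies at 43% of the stretch of the path in which the bonds change, and judged by how far the bond changes have come, the transition state is central. At that place the triangle of C2, C7 and H7 is what to look at, with both distances to H7 side by side: 43% into the stretch of the path in which the bonds change, the electronic energy at B3LYP-D3(BJ)/def2-SVP in the gas phase stands at 60.2 kcal/mol above the minimum at the reactant end of the path; C2-H7 is 1.37 Å long (bond order 0.41), C7-H7 is 1.31 Å long (0.47).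

For the height itself, the path's own level gives a barrier in electronic energy above the minimum at the reactant end of the path at B3LYP-D3(BJ)/def2-SVP in the gas phase that comes to 60.2 kcal/mol. A single-point check on the same geometries yields a barrier in electronic energy above the minimum at the reactant end of the path at ωB97M-V/def2-TZVP//B3LYP-D3(BJ)/def2-SVP in the gas phase that comes to 57.6 kcal/mol.

Now the two bonds to H7, each with its own midpoint. C7-H7 is half changed at 42% of the stretch of the path in which the bonds change. C2-H7 is half changed at 46% of that stretch. On the overall form of the profile, the path has a single stage.

Finally the product end, where the same two distances and the energy are worth writing down again for later comparison with the start. 93% into the stretch of the path in which the bonds change, the electronic energy at B3LYP-D3(BJ)/def2-SVP in the gas phase stands at 41.5 kcal/mol above the minimum at the reactant end of the path; C2-H7 is 1.13 Å long (bond order 0.83), C7-H7 is 1.82 Å long (0.06).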